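Student: Which of these two molecules gives electrons, and what does the step cost?

Tutor: Begin with the frontier orbitals of the two molecules in `O=C(C(F)(F)F)[C:5]#[N+:3][S-:2].Fc1cccc([CH:9]=[O:8])c1>>O=C(C(F)(F)F)[C:5]1=[N:3][S:2][C@@H:9](c2cccc(F)c2)[O:8]1`. Partner A is `O=C([C:5]#[N+:3][S-:2])C(F)(F)F`, which bears S2, N3 and C5, and partner B is `[O:8]=[CH:9]c1cccc(F)c1`, which bears O8 and C9. Partner A brings the HOMO of partner A at -7.2 eV at B3LYP-D3(BJ)/def2-SVP and the LUMO of partner A at -3.6 eV at B3LYP-D3(BJ)/def2-SVP. Partner B brings the HOMO of partner B at -7.3 eV at B3LYP-D3(BJ)/def2-SVP and the LUMO of partner B at -2.1 eV at B3LYP-D3(BJ)/def2-SVP. Pairing the filled orbital of each with the empty orbital of the other, the gap from the HOMO of partner B to the LUMO of partner A at B3LYP-D3(BJ)/def2-SVP, 3.7 eV, is smaller than the gap from the HOMO of partner A to the LUMO of partner B at B3LYP-D3(BJ)/def2-SVP, 5.0 eV.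

Now look at the atoms that react. As drawn, from left to right, this step is a 1,3-dipolar cycloaddition of a nitrile sulfide to a carbonyl group.

In partner A, S2 is bonded to N3, and N3 to C5. C5 carries a carbonyl group bearing the trifluoromethyl group. In partner B, C9 is the aldehyde carbon, with O8, a hydrogen and the fluorinated benzene ring on it. Two bonds form, C5-O8 and S2-C9. The product carries a five-membered ring. C5-N3 is drawn triple on the left and double on the right, and O8-C9 drops to a single bond.

That leaves several open questions. How long are the new bonds at the transition state? Has one of them come further than the other? Where does that point lie between the two ends of the path?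

The optimised saddle point has a single imaginary frequency of 352i cm-1 and 1.89 Å for C5-O8 and 2.70 Å for S2-C9 at the transition state. In the finished ring we meet C5-O8 at 1.36 Å at the product end of the path and S2-C9 at 1.90 Å.

To gauge progress, note that the charges are IAO charges and the bond orders are of Wiberg's kind, in the IAO basis, at B3LYP-D3(BJ)/def2-SVP. The saddle point carries a bond order of 0.36 for C5-O8 at the transition state and a bond order of 0.28 for S2-C9. The two drawn multiple bonds stand there with a bond order of 2.07 for C5-N3 and a bond order of 1.52 for O8-C9. C5-O8 stands at 35% of its change in bond order, and S2-C9 stands at 30% of its change in bond order. C5-O8 and S2-C9 are about equally far along at the transition state. How is the motion of the imaginary mode shared out? C5-O8 makes up 80% of the stretching of the two forming bonds in the imaginary mode, and S2-C9 makes up 20% of the stretching of the two forming bonds in the imaginary mode. The two forming bonds have made 32% of their change in bond order on average at the transition state, and this is an early transition state. The path runs in one stage.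

Which partner gives electrons, then? In the calculation, partner A has given up 0.03 e of charge at the transition state, and partner B has taken up 0.03 e of charge at the transition state.

What remains is the cost, and energies need their convention. What follows is electronic energy at ωB97M-V/def2-TZVP on geometries from B3LYP-D3(BJ)/def2-SVP in the gas phase, with each barrier counted from the separated molecules, wherever nothing else is named. What does it cost to bend each partner into shape? Here the electronic distortion energy of partner B at B3LYP-D3(BJ)/def2-SVP in the gas phase, 3.5 kcal/mol, is smaller than that of partner A, 18.4 kcal/mol. Against that cost stands an electronic interaction energy of -20.3 kcal/mol between the two distorted partners at the transition state at B3LYP-D3(BJ)/def2-SVP in the gas phase.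

How high is the step, measured as a whole? The calculation arrives at a 5.6 kcal/mol barrier in electronic energy above the separated molecules at ωB97M-V/def2-TZVP//B3LYP-D3(BJ)/def2-SVP in the gas phase.

Where does it end? The step closes with a -40.6 kcal/mol reaction energy in electronic energy between the separate, relaxed molecules of the two sides at ωB97M-V/def2-TZVP//B3LYP-D3(BJ)/def2-SVP in the gas phase.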